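Which bonds have to be made and broken in `CC[N+:7](=[CH2:4])[O-:2].C/[CH:6]=[N:5]/C>>CC[N:7]1[CH2:4][N:5](C)[C@H:6](C)[O:2]1`?

The step drawn here, read from left to right, is a 1,3-dipolar cycloaddition of a nitrone to an imine.

The bonds to make are C4-N5 and O2-C6. The drawing breaks no bond outright: C4-N7 drops to a single bond, and N5-C6 drops to a single bond. Look at the partners one at a time. The nitrone has a methylene carbon, C4, double-bonded to N7, which carries the positive formal charge and an ethyl group; O2, on N7, carries the negative formal charge. The imine has C6, bearing a methyl group and a hydrogen, double-bonded to N5, which bears a methyl group. At the saddle point the reacting atoms form a ring of five atoms, in the exo form. The product is neutral at every atom and has a new five-membered ring: C4 is a methylene between N7 and N5, and C6 is a stereocentre bearing O2 and N5.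

One level throughout, B3LYP-D3(BJ)/def2-SVP, geometries and harmonic frequencies included; 298.15 K, ideal gases at 1 atm each; in this class two molecules meet at the saddle point; each barrier is taken from the separated molecules. To the electronic barrier are added the changes in zero-point energy and thermal enthalpy and the entropy term, which is minus the temperature times the change in entropy. The electronic barrier of this step, 6.2 kcal/mol, becomes 21.2 kcal/mol in free energy: the correction amounts to +15.0 kcal/mol. Two molecules become one unit at the saddle point, so free motion turns into vibration: the entropy term alone comes to +13.8 kcal/mol. 64 of this class's steps give a median correction of +15.0 kcal/mol; their middle four fifths span +14.4 kcal/mol to +15.8 kcal/mol; the step told here lies inside that range. A margin of 0.8 kcal/mol around the electronic barrier plus 15.0 kcal/mol took in at least four in five of these steps: keep it for a further step. Here: 21.2 kcal/mol by the sum, 21.2 kcal/mol by the calculation: 0.0 kcal/mol apart, inside the margin.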